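Read from `C/[N:2]=[CH:8]/[CH:6]=[CH:3]\[O:5][SiH:1](C)C>>C[N:2](/[CH:8]=[CH:6]\[CH:3]=[O:5])[SiH:1](C)C`, the bond to make is N2-Si1 and the bond to break is O5-Si1. The step drawn here, read from left to right, is a 1,5-shift of a silyl group from oxygen to nitrogen. The molecule on the left is an open chain: a methyl group on N2, then the imine double bond N2-C8, then the carbon-carbon double bond C6-C3, and at C3 the oxygen O5, which carries the silyl group. Silicon Si1 bears two methyl groups and one hydrogen. The molecule on the right is an open chain too: N2 is now an amine nitrogen bearing the silyl group, and O5 is the oxygen of an aldehyde at C3. On that side N2-C8 drops to a single bond and C8-C6 rises to a double bond. C6-C3 drops to a single bond and C3-O5 rises to a double bond. As drawn, C8 and O5 stand cis across the C6-C3 double bond on the left, and N2 and C3 stand cis across the C8-C6 double bond on the right. A reaction energy here is the product side's energy less the reactant side's, taken between the reactant and the product, each at its lowest located minimum; the geometries, the harmonic frequencies and the energies all come from one level, B3LYP-D3(BJ)/def2-SVP in the gas phase; throughout this class one molecule becomes another. In electronic energy the reaction energy is -0.8 kcal/mol, with zero-point energy 0.0 kcal/mol: this step's correction comes to +0.8 kcal/mol. Zero-point energy is what vibrations hold even at absolute zero; as many molecules leave as entered, and what changes is how stiff the vibrations are. For the 14,077 computed steps of whatever class in which one molecule becomes another, the largest with 26 non-hydrogen atoms, the middle one of the corrections is 0.0 kcal/mol; four in five stay between -0.9 kcal/mol and +1.8 kcal/mol; without a class to go by, the estimate is the electronic reaction energy itself, give or take 1.8 kcal/mol. In this class by itself 66 steps are counted: a median correction of +0.7 kcal/mol, with four in five from +0.3 kcal/mol to +1.0 kcal/mol; this step lies inside that range. For a further step of the class: add 0.7 kcal/mol to its electronic reaction energy to obtain the one with zero-point energy; margin 0.4 kcal/mol, that range's farthest reach from its median; what the margin covers is the correction's spread, not the error of a reaction energy. On this step the coarser rule adds nothing: -0.8 kcal/mol against 0.0 kcal/mol computed, 0.8 kcal/mol apart, inside the coarser rule's margin of 1.8 kcal/mol. By the class's median, -0.8 kcal/mol plus 0.7 kcal/mol, the estimate for this step is -0.1 kcal/mol: a gap of 0.1 kcal/mol to the computed 0.0 kcal/mol, inside the class's margin of 0.4 kcal/mol; of the two the class's rule lands nearer.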